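Which bonds have to be made and broken in `CC[C:6]1=[CH:7][C:1](=O)[C@H:4]1F>>CC/[C:6]([CH:7]=[C:1]=O)=[CH:4]\F`? One bond breaks: C1-C4, the ring bond between the carbonyl carbon and the carbon that bears the fluorine. No bond forms between atoms that were apart. Three other bonds change order in the same step, and the drawn structures show each change: C1-C7 rises to a double bond, C6-C4 rises to a double bond, and C7-C6 drops to a single bond.

What does the starting structure look like? `CC[C:6]1=[CH:7][C:1](=O)[C@H:4]1F` is a four-membered ring of carbons. C1 carries the carbonyl oxygen, C4 carries the fluorine and a hydrogen, C6 carries the ethyl group, and C7 carries a hydrogen. C6 and C7 share the double bond of the ring, and C4 is joined to both C1 and C6.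

What does the loss of C1-C4 leave? It leaves an open chain, `CC/[C:6]([CH:7]=[C:1]=O)=[CH:4]\F`. Read along the chain, C4 is double-bonded to C6, C6 is single-bonded to C7, and C7 is double-bonded to C1. C1 keeps its oxygen and now has two double bonds, one on each side, which makes this end of the chain a ketene.

What happens to the substituents? The ethyl group stays on C6, and the fluorine stays on C4. C4 is a stereocentre in the reactant and a doubly bonded carbon in the product. As drawn, the fluorine and the ethyl group stand on the same side of the double bond between C6 and C4.

Does any atom enter or leave? None does, so the two structures are isomers, and both are neutral, with no formal charge on any atom.

How high is the path from the ring to the chain?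

Each number in a solvent rests on single points at the gas-phase geometries, in electronic energy at B3LYP-D3(BJ)/def2-SVP, and is set against the gas phase; the barrier is counted from the minimum at the reactant end of the path; up to 0.5 kcal/mol counts as about the same. The calculation finds a barrier of 22.5 kcal/mol in the gas phase for the opening of the ring.

For acetonitrile, the conductor-like model raises the barrier by 1.9 kcal/mol; SMD raises it by 2.6 kcal/mol. For toluene, the conductor-like model raises the barrier by 1.0 kcal/mol; SMD raises it by 1.7 kcal/mol. In the conductor-like model the barrier comes out 0.9 kcal/mol higher in acetonitrile than in toluene.

Charges are IAO charges. The labelled atoms are the ring carbons of the reactant as drawn, C1, C4, C6 and C7: C1-C4 breaks, C1-C7 rises to a double bond, C6-C4 rises to a double bond, and C7-C6 drops to a single bond. Signs aside, the labelled atoms bear about as much charge at the transition state as at the reactant end of the path. Take 100 steps computed alike whose labelled atoms bear about as much charge, signs aside, at the transition state: acetonitrile in the conductor-like model lowers the barrier in 51 of them, leaves it about the same in 33 and raises it in 16; this step is among the 16 with the higher barrier; in SMD acetonitrile raises this step's barrier.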